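Before I say anything, I put down the drawing the forecaster saw: `C[C@H:3](c1ncco1)[OH:4].C1C[C:9](=[O:8])C1>>C[C:3](c1ncco1)=[O:4].C1C[CH:9]([OH:8])C1`. The step drawn here, read from left to right, is an uncatalysed transfer of two hydrogens from an alcohol to a carbonyl group. Partner A is `C[C@@H:3]([OH:4])c1ncco1`, which bears H3, C3, O4 and H4, and partner B is `[O:8]=[C:9]1CCC1`, which bears O8 and C9.

The forecaster thought at once of one concerted move that would carry both hydrogens across. I read the drawing myself before going on. C3 bears a methyl group, an oxazole ring, O4 and H3. O4 bears H4. C9 is the carbonyl carbon of a four-membered ring, and O8 is its oxygen. Two bonds must form, H3-C9 and H4-O8. Two bonds must break, H3-C3 and O4-H4. C3-O4 rises to a double bond. C9-O8 drops to a single bond. The product from partner A is a ketone with C3 as its carbonyl carbon, still bearing the methyl group and the oxazole ring. The product from partner B is an alcohol on the same four-membered ring, with the former H3 on C9 and the former H4 on O8.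

Now the rest of the forecaster's reasoning. It thought the passage of H3 between two carbons would be intrinsically costly. It reasoned that the lack of a metal or acid would leave the carbonyl group unpolarised and the climb expensive. It expected the oxazole ring and the methyl group on C3 to temper that cost. It expected the four-membered ring to make a willing acceptor of H3 as C9 turned tetrahedral. The forecaster reasoned that motion of H4 between the two oxygens would be cheap. It expected O4-H4 to be stretched but still short at the saddle point. It expected H4-O8 to be the longer of the two there. It pictured H3 caught midway in its transfer, and it concluded that the transition state would be central. It guessed a barrier above the prereactive complex from all of this.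

I leave the forecast there and turn to the calculation. I take one thing at a time.

What kind of path is it? The path has a single stage. The saddle point carries a single imaginary frequency of 1430i cm-1. Which atoms move in that mode? On the oxygen side, of the stretching of the four forming and breaking bonds in the imaginary mode, H4-O8 makes up 33%, and of the stretching of the four forming and breaking bonds in the imaginary mode, O4-H4 makes up 30%. On the carbon side, of the stretching of the four forming and breaking bonds in the imaginary mode, H3-C3 makes up 19%, and of the stretching of the four forming and breaking bonds in the imaginary mode, H3-C9 makes up 17%.

Now I need heights. Unless something else is named, barriers are counted from the complex of the two partners and given in electronic energy, in the gas phase, at ωB97M-V/def2-TZVP//B3LYP-D3(BJ)/def2-SVP. Where do the two ends of the path stand? The calculation has a reaction energy of 4.8 kcal/mol at ωB97M-V/def2-TZVP//B3LYP-D3(BJ)/def2-SVP in the gas phase, in electronic energy, between the minima at the two ends of the path. The climb itself is my next number. I write down a barrier of 39.6 kcal/mol at ωB97M-V/def2-TZVP//B3LYP-D3(BJ)/def2-SVP in the gas phase, in electronic energy, above the complex of the two partners. The blind forecast of 36.0 kcal/mol for the barrier in electronic energy above the complex of the two partners at ωB97M-V/def2-TZVP//B3LYP-D3(BJ)/def2-SVP in the gas phase was 3.6 kcal/mol too low.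

What do the frontier orbitals of the partners offer? I note the HOMO of partner A at -7.0 eV at B3LYP-D3(BJ)/def2-SVP and the LUMO of partner B at -0.8 eV at B3LYP-D3(BJ)/def2-SVP. The other pairing has the HOMO of partner B at -6.8 eV at B3LYP-D3(BJ)/def2-SVP and the LUMO of partner A at -0.4 eV at B3LYP-D3(BJ)/def2-SVP. The gap from the HOMO of partner A to the LUMO of partner B at B3LYP-D3(BJ)/def2-SVP, 6.2 eV, and the gap from the HOMO of partner B to the LUMO of partner A at B3LYP-D3(BJ)/def2-SVP, 6.4 eV, are about the same.

What does reshaping each molecule cost? The electronic distortion energy of partner A at B3LYP-D3(BJ)/def2-SVP in the gas phase, 47.9 kcal/mol, is larger than that of partner B, 16.5 kcal/mol. Against that stands an electronic interaction energy of -42.8 kcal/mol between the two distorted partners at the transition state at B3LYP-D3(BJ)/def2-SVP in the gas phase.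

Now the lengths, one hydrogen at a time. The path starts with O4-H4 at 0.98 Å at the reactant end of the path and reaches O4-H4 at 1.17 Å at the transition state. The forecast of 1.12 Å for O4-H4 was 0.05 Å too short, which counts as a hit. For the new bond to O8, the path ends with H4-O8 at 0.97 Å at the product end of the path and passes through H4-O8 at 1.22 Å at the transition state. The forecast of 1.30 Å for H4-O8 was 0.08 Å too long, which counts as a hit. For H3, the optimised structure has H3-C3 at 1.36 Å and H3-C9 at 1.31 Å.

One question remains: how far has the whole change come? Charges are IAO charges and bond orders are Wiberg bond orders in the IAO basis, at B3LYP-D3(BJ)/def2-SVP. The two carbon-oxygen bonds come in with a C3-O4 bond order of 1.27 at the transition state and a C9-O8 bond order of 1.33. For H3, H3-C3 stands at 53% of its change in bond order, and H3-C9 stands at 51% of its change in bond order. At the transition state, H3-C3 and H3-C9 are about equally far along. For H4, O4-H4 stands at 44% of its change in bond order at the transition state, and H4-O8 stands at 45% of its change in bond order. At the transition state, H4-O8 and O4-H4 are about equally far along. The four forming and breaking bonds have made 48% of their change in bond order on average at the transition state. The blind forecast that the transition state would be central holds: the transition state is central.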